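`C[C:6](=[O:1])/[CH:4]=[CH:8]\[O:9][CH:7]=O>>C/[C:6]([O:1][CH:7]=O)=[CH:4]/[CH:8]=[O:9]`

`CC(=O)c1ccc([C:7](=O)[O:9]/[CH:8]=[CH:4]\[C:6](C)=[O:1])cc1>>CC(=O)c1ccc([C:7](=O)[O:1]/[C:6](C)=[CH:4]\[CH:8]=[O:9])cc1`

Read from left to right, both reactions drawn here are of one class: each is a 1,5-shift of an acyl group between the two oxygens of an enol ester of a 1,3-dicarbonyl compound.

One thing differs between the two drawings: the group on C7, a hydrogen in the hydrogen member and a 4-acetylphenyl ring in the 4-acetylphenyl member. The rest of the reacting frame is common to both. C6 is a ketone carbon that carries a methyl group, is double-bonded to O1 and is joined to C4. C4 is double-bonded to C8, and C8 carries O9, the ester oxygen bound to C7. So the hydrogen member has a formyl group on O9, and the 4-acetylphenyl member has an aroyl group there, with a second acetyl group on the ring position opposite C7. That ring acetyl group is drawn unchanged on both sides of the arrow.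

In both reactions O1-C7 forms and O9-C7 breaks. Along the chain, O1-C6 drops to a single bond, C6-C4 rises to a double bond, C4-C8 drops to a single bond and C8-O9 rises to a double bond. The changed group therefore stands on an atom that gains one bond and loses another. Each product is an isomer of its reactant: C6 carries the methyl group and O1, O1 carries the acyl group through C7, and C8 is an aldehyde carbon double-bonded to O9.

No lower barrier is named where the two lie within 1.0 kcal/mol; every barrier below is computed at B3LYP-D3(BJ)/def2-SVP in the gas phase; the two barriers have one kind of zero: the reactant at its lowest located minimum; both kinds of energy are asked on one set of geometries, optimised at B3LYP-D3(BJ)/def2-SVP, with the harmonic frequencies from there; a free energy here means 298.15 K and an ideal gas at 1 atm for every molecule.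

In electronic energy, the hydrogen member has a barrier of 14.5 kcal/mol and the 4-acetylphenyl member one of 18.9 kcal/mol; the gap is 4.4 kcal/mol, and the lower barrier is the hydrogen member's.

The hydrogen member comes to a barrier of 15.0 kcal/mol in free energy, the 4-acetylphenyl member to one of 18.9 kcal/mol: the hydrogen member has the lower one, by 3.9 kcal/mol.

With the change of the kind of energy the hydrogen member's barrier moves by +0.5 kcal/mol and the 4-acetylphenyl member's by 0.0 kcal/mol; with its sign, as the 4-acetylphenyl member's barrier less the hydrogen member's, the gap reads +4.4 kcal/mol and then +3.9 kcal/mol: a move of 0.5 kcal/mol.

Among 311 counted pairs that 235 reactions of the class form, a barrier's move has a median size of 0.6 kcal/mol, a gap's move one of 0.4 kcal/mol, and eight of ten gaps move by no more than 0.7 kcal/mol; counted over the 175 pairs whose gap is called in electronic energy: the same order in free energy in 148, the other order in none, too close to call in 27; the count holds this pair too.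

Where a further pair of the class comes in, the gap in free energy is estimated as the gap in electronic energy, plus or minus 0.7 kcal/mol in eight cases of ten; the barriers themselves move somewhat further: 0.6 kcal/mol in the median against 0.4 kcal/mol, less than twice as far; none of these numbers says how accurate the harmonic treatment is.

For this pair the gap's move is 0.5 kcal/mol: within the 0.7 kcal/mol of eight in ten; the pair's order holds: the hydrogen member has the lower barrier in electronic energy and in free energy.

How often such an estimate holds was counted on some computed cases of the class; for further cases it may hold less often.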